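The bonds to be made and cut back stand in the labels of `[CH:1]#[N+:5][NH-:3].[CH2:8]=[O:9]>>[CH:1]1=[N:5][NH:3][CH2:8][O:9]1`: C1-O9 and N3-C8 are the new ones, and C1-N5 and O9-C8 are the multiple bonds that give up order. Two partners stand on the left of the arrow. One is a chain of three heavy atoms: C1 is triple-bonded to N5, and N5 is single-bonded to N3. N5 carries a formal positive charge and N3 a formal negative charge. The other partner is formaldehyde, with C8 double-bonded to O9. One molecule stands on the right, a ring of five atoms: C1, N5, N3, C8 and O9. The step drawn here, read from left to right, is a 1,3-dipolar cycloaddition of a nitrile imine to a carbonyl group.

Now the bookkeeping, atom by atom, as one does for any ring closure on the bench. C1-O9 forms, joining the carbon end of the chain to the oxygen of formaldehyde. N3-C8 forms, joining the nitrogen end of the chain to the carbon of formaldehyde. C1-N5 drops to a double bond. O9-C8 drops to a single bond. N5-N3 is drawn single on both sides of the arrow. The formal charges on N5 and N3 are gone in the product, where every atom is drawn neutral.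

What does each reacting atom carry? C1 bears one hydrogen. N3 bears one hydrogen. C8 bears two hydrogens, a methylene end. N5 and O9 bear none. Hydrogen is all there is on the outside of these five atoms: the drawing puts no carbon group and no heteroatom group on any of them. The drawing also shows no reagent, no catalyst and no by-product, and every hydrogen stays on its atom from left to right.

In the product, C1 sits between O9 and N5, C8 sits between N3 and O9, and N3 carries its hydrogen between N5 and C8. At the saddle point the reacting atoms C1, N5, N3, C8 and O9 form a ring of five atoms.

A bond's progress is the share made of its change in Wiberg bond order from end to end of the path; the energies, electronic, in the gas phase, at B3LYP-D3(BJ)/def2-SVP, count from the complex of the two partners. The step has a barrier of 8.9 kcal/mol and a reaction energy of -47.9 kcal/mol. The saddle point in numbers: C1-O9 2.13 Å (bond order 0.24) and N3-C8 2.12 Å (bond order 0.35). On the mean the two forming bonds have come 28% of their way at the saddle point; the 54 steps of its class computed alike show a median of 26%, eight of ten between 25% and 29%: this step lies at the upper edge of that span, within a point of its end. Halved at the median of their reaction energies, -42.9 kcal/mol, these steps show a median of 26% at the saddle points of the more downhill half and of 27% in the other half: within a point of each other: in this class the two halves do not part; this step is of the more downhill half. Three classes, computed alike and ordered by their median reaction energies, each with that median and, behind it, the median of how far the bonds have come at its saddle points: this step's own class, 54 steps: -42.9 kcal/mol, 26%; 176 steps of the kind a 6 pi electrocyclic ring closure: -22.7 kcal/mol, 40%; 509 steps of the kind a Cope rearrangement: -2.0 kcal/mol, 49%. A next step of this step's class has 3 points to allow for around the class's median: eight of ten or more of its steps keep within that.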